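Note to self, groups first: this step starts from one open-chain molecule with a methyl group and an imine nitrogen on the carbon end of the reacting chain, and two methyl groups on the terminal nitrogen: `[H]/N=[C:7](\C)[CH2:1][NH:5][N:3](C)C>>[NH:5]=[CH2:1].[H]/N=[C:7](\C)[N:3](C)C`. The steps of its class are taken from two public data sets and computed anew: those in which the same pattern of bonds between the same elements forms, breaks and changes in order. The chain of reacting atoms runs C7, C1, N5, N3. C7 is the imine carbon: it bears a methyl group, a double bond to a nitrogen that carries one hydrogen, and its link to C1. C1 is a methylene carbon with two hydrogens, set between C7 and N5. N5 carries one hydrogen and is joined to N3, and that nitrogen-nitrogen link makes the reactant a hydrazine. N3 bears two methyl groups and no hydrogen. The reactant has no ring and no formal charge on any atom. One molecule goes in, two come out. C1-C7 breaks, N3-N5 breaks, N3-C7 forms, and C1-N5 rises to a double bond. At the saddle point the reacting atoms form a ring of four atoms: C7, C1, N5 and N3. The imine double bond at C7 stays as drawn, and so do all three methyl groups. No hydrogen changes its atom in this step. The fragment `[H]/N=[C:7](\C)[N:3](C)C` is an amidine: C7 now bears N3, with its two methyl groups, in place of C1. The other fragment, `[CH2:1]=[NH:5]`, is methanimine: C1 and N5 are joined by the new double bond, with two hydrogens on C1 and one on N5. Both barriers are electronic energies in the gas phase, counted from the minimum at the reactant end of the path, on geometries from B3LYP-D3(BJ)/def2-SVP. +0.6 kcal/mol: by so much this step's barrier moves from M06-2X/def2-TZVP, 71.5 kcal/mol, to ωB97M-V/def2-TZVP, 72.1 kcal/mol. The 48 steps of its class computed alike show -1.0 kcal/mol in the median for that change, eight of ten between -1.9 kcal/mol and 0.0 kcal/mol: this step lies over the upper end of that span. Add the class's median to a barrier at M06-2X/def2-TZVP: in eight of ten or more of these steps the sum lay within 1.0 kcal/mol of the barrier at ωB97M-V/def2-TZVP; on a next step of the class allow for as much. For this step the sum did not come within the allowance: 70.5 kcal/mol, 1.6 kcal/mol from its barrier at ωB97M-V/def2-TZVP; with nothing added the two barriers lie 0.6 kcal/mol apart; this step is one of the 48 steps counted.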